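`N#C[C:2]#[N+:9][O-:7].CO/[CH:8]=[CH:6]/C#N`

Bonds before anything else. C2-C8 forms and O7-C6 forms. That is what has to be made, and no drawn bond breaks outright. I write the step down as `N#C[C:2]#[N+:9][O-:7].CO/[CH:8]=[CH:6]/C#N>>CO[C@@H:8]1[C:2](C#N)=[N:9][O:7][C@H:6]1C#N`.

Now the molecules. One is `N#C[C:2]#[N+:9][O-:7]`. C2 carries a cyano group and is triply bonded to N9, and N9 holds the oxide oxygen O7. The other is `CO/[CH:8]=[CH:6]/C#N`. C8 carries the methoxy group, C6 carries a cyano group, and a double bond joins the two carbons.

I follow the orders as drawn. C2-N9 drops to a double bond. C8-C6 drops to a single bond. The formal charges on N9 and O7 are gone in `CO[C@@H:8]1[C:2](C#N)=[N:9][O:7][C@H:6]1C#N`. That molecule holds a ring as drawn, made of C8, C2, N9, O7 and C6. The methoxy group stays on C8, next to the carbon that bears the first cyano group. The other cyano group stays on C6, next to oxygen.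

At the saddle point the reacting atoms form a ring of five atoms. Its geometry, and the minima on both sides of it, were optimised at B3LYP-D3(BJ)/def2-SVP. Every other level I consult is a single point on those geometries.

Here I need an energy, and a convention for it. I fix it once: what follows is electronic energy at B3LYP-D3(BJ)/def2-SVP in the gas phase wherever nothing else is named, with each barrier counted from the separated molecules.

How high is the barrier at the geometry's own level? What do the other levels make of the same saddle point? By how much does each differ from the home value?

I take the home level to begin with. The calculation finds a 16.3 kcal/mol barrier in electronic energy above the separated molecules at B3LYP-D3(BJ)/def2-SVP in the gas phase.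

I keep the dispersion term and turn to the next basis set. On the same geometries I get an 18.3 kcal/mol barrier in electronic energy above the separated molecules at B3LYP-D3(BJ)/def2-TZVP//B3LYP-D3(BJ)/def2-SVP in the gas phase.

Now the levels that carry no dispersion term. One of them has a 23.0 kcal/mol barrier in electronic energy above the separated molecules at B3LYP/def2-SVP//B3LYP-D3(BJ)/def2-SVP in the gas phase. The other comes out with a 20.6 kcal/mol barrier in electronic energy above the separated molecules at B3LYP/6-31G(d)//B3LYP-D3(BJ)/def2-SVP in the gas phase.

Next the shifts against the home level, in the same order of levels. For the change of basis set alone, in electronic energy in the gas phase, the change from B3LYP-D3(BJ)/def2-SVP to B3LYP-D3(BJ)/def2-TZVP//B3LYP-D3(BJ)/def2-SVP raises the barrier, counted from the separated molecules, by 2.0 kcal/mol. As for the dispersion term, at B3LYP-D3(BJ)/def2-SVP, in electronic energy, the D3(BJ) dispersion term lowers the barrier, counted from the separated molecules, by 6.7 kcal/mol. And to close the list, in electronic energy in the gas phase, the change from B3LYP-D3(BJ)/def2-SVP to B3LYP/6-31G(d)//B3LYP-D3(BJ)/def2-SVP raises the barrier, counted from the separated molecules, by 4.3 kcal/mol.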